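`Brc1ccc(-[c:1]2[n:6][n:8][cH:3][n:11][n:5]2)cc1.CO[C:4]#[CH:7]>>CO[C:4]1=[CH:7][C@:1]2(c3ccc(Br)cc3)[N:6]=[N:8][C@H:3]1[N:11]=[N:5]2`

`Br[c:1]1[n:6][n:8][cH:3][n:11][n:5]1.CO[C:4]#[CH:7]>>CO[C:4]1=[CH:7][C@:1]2(Br)[N:6]=[N:8][C@H:3]1[N:11]=[N:5]2`

Each of the two reactions drawn here, read from left to right, is a Diels-Alder reaction of an azine with an alkyne.

Common to the two reactions are the alkyne and the core of the azine. The alkyne carries a methoxy group on C4 and a hydrogen on C7, and these two carbons are joined by a triple bond. The azine is in each case a tetrazine, a six-membered ring of four nitrogen atoms and two carbon atoms. Its atoms run C1, N6, N8, C3, N11 and N5 around the ring, and C3 carries a hydrogen. In the 4-bromophenyl member and the bromo member alike, two bonds form: C1-C7 and C3-C4. The hydrogen-bearing end of the alkyne is joined to C1, and its methoxy-bearing end to C3. No bond is drawn as breaking. C1-N5, C1-N6, N8-C3 and N11-C3 drop to single bonds, N5-N11 and N6-N8 rise to double bonds, and C7-C4 goes from a triple to a double bond. The one group that is changed sits on C1, an atom that gains a new bond. The 4-bromophenyl member has a phenyl ring attached there, with bromine at the ring position opposite that link; the bromo member has bromine directly on C1. Each product is bicyclic, with C1 and C3 as bridgeheads linked through the nitrogen pairs N6-N8 and N5-N11 and through the alkene C7-C4. All four nitrogen atoms remain in it.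

Which barrier is the lower is said only for gaps over 1.0 kcal/mol; both kinds of energy are computed on one set of geometries, optimised at B3LYP-D3(BJ)/def2-SVP, with the harmonic frequencies from there; the level B3LYP-D3(BJ)/def2-SVP and the gas phase apply to every barrier here; for either member a barrier is the height above the separated molecules; for the free energies every molecule counts as an ideal gas at 1 atm and 298.15 K; at the saddle point the two molecules move as one: of two molecules' translation and rotation only one molecule's is left, and the free energy counts that loss where the electronic energy does not.

In electronic energy one finds a barrier of 14.1 kcal/mol for the 4-bromophenyl member and of 12.3 kcal/mol for the bromo member: the two lie 1.8 kcal/mol apart, and the bromo member has the lower barrier.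

The 4-bromophenyl member's barrier stands at 27.2 kcal/mol and the bromo member's at 25.5 kcal/mol in free energy; the gap is 1.7 kcal/mol, and the lower barrier is the bromo member's.

The change from electronic energy to free energy moves the 4-bromophenyl member's barrier by +13.1 kcal/mol and the bromo member's by +13.2 kcal/mol; the bromo member's barrier less the 4-bromophenyl member's makes a gap of -1.8 kcal/mol before the change and of -1.7 kcal/mol after, a move of 0.1 kcal/mol.

Across 100 counted pairs of 84 reactions in this class, a gap moves by 1.2 kcal/mol in the median where a barrier moves by 13.5 kcal/mol (sizes alone), and by 1.8 kcal/mol or less in eight pairs of ten; taken over the 46 pairs whose gap is called in electronic energy: the same order in free energy in 28, the other order in 1, too close to call in 17; this pair is one of those counted.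

As for a further pair of this class, the gap in free energy is estimated as the gap in electronic energy, plus or minus 1.8 kcal/mol in eight cases of ten; a barrier by itself moves by 13.5 kcal/mol in the median, at least twice as far as a gap (1.2 kcal/mol); these numbers are on the change of the kind of energy alone, not on how true the harmonic treatment is.

This pair's own move of the gap, 0.1 kcal/mol, lies within the 1.8 kcal/mol that covers eight cases of ten; the order of the two holds, with the bromo member the lower in electronic energy as in free energy.

How often such an estimate holds was counted on some computed cases of the class; for further cases it may hold less often.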